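In `CC(C)C[C:3](/[CH:9]=[N:5]/C)=[C:7](\C)[CH3:1]>>CC(C)C/[C:3](=[CH:9]/[NH:5]C)[C:7](C)=[CH2:1]` one bond has to be made, H1-N5, and one has to be broken, H1-C1. As drawn, from left to right, this step is a [1,5] sigmatropic shift of hydrogen from a methyl group, cis to the imine carbon and facing the lone pair of nitrogen, to the nitrogen of a 1-azadiene, giving a dienamine. C1 and N5 are the two ends of a five-atom chain that runs C1, C7, C3, C9, N5. The molecule on the left is an open chain with double bonds at C9-N5 and C7-C3, linked through the single bond C3-C9. N5 carries a methyl group and no hydrogen. C1 is the carbon of one of the two methyl groups on C7, and it holds H1 beside two further hydrogens. C3 bears an isobutyl group. The molecule on the right is the dienamine. There N5 holds the former H1 and stands as a nitrogen with one hydrogen, and C1 is a methylene end with two hydrogens. C9-N5 drops to a single bond and C3-C9 rises to a double bond. C7-C3 drops to a single bond and C1-C7 rises to a double bond. Neither molecule carries a formal charge, and neither has a ring. A reaction energy here is the product side's energy less the reactant side's, taken between the reactant and the product, each at its lowest located minimum; throughout this class one molecule becomes another; geometries, harmonic frequencies and energies are all computed at B3LYP-D3(BJ)/def2-SVP in the gas phase. The electronic reaction energy of this step, 4.6 kcal/mol, becomes 5.2 kcal/mol with zero-point energy: the correction amounts to +0.6 kcal/mol. The correction is a change in zero-point energy, the energy that every vibration keeps even at absolute zero: as many molecules leave as entered, and what changes is how stiff the vibrations are. Whatever the class, over 14,077 computed steps in which one molecule becomes another, the largest with 26 non-hydrogen atoms, around a median of 0.0 kcal/mol, four in five of the corrections lie from -0.9 kcal/mol to +1.8 kcal/mol; so a step of no known class is estimated by its electronic reaction energy unchanged, with 1.8 kcal/mol as the margin. Set apart as this class, 71 counted steps show a median correction of +0.9 kcal/mol, with +0.8 kcal/mol to +1.2 kcal/mol for four in five; this step lies under that range. For a further step of the class: add 0.9 kcal/mol to its electronic reaction energy to obtain the one with zero-point energy; margin 0.3 kcal/mol, that range's farthest reach from its median; neither margin says how accurate a reaction energy is at this level: each measures the spread of the correction. This step by the coarser rule: 4.6 kcal/mol unchanged, against 5.2 kcal/mol from the calculation, a gap of 0.6 kcal/mol, inside that rule's margin of 1.8 kcal/mol. The class's rule, worked likewise: 4.6 kcal/mol plus 0.9 kcal/mol gives 5.5 kcal/mol, 0.3 kcal/mol from the computed 5.2 kcal/mol, inside the class's margin of 0.3 kcal/mol; of the two the class's rule lands nearer; since the class's margin is the longer side of the class's range, a step beyond the end nearer the median can still lie inside that margin.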